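In the reaction `O=[S:3]1(=O)[CH2:8][C:5](Br)=[C:9](C(F)(F)F)[CH2:4]1>>O=[S:3]=O.FC(F)(F)[C:9]([C:5](Br)=[CH2:8])=[CH2:4]`, a bromine atom sits on C5 and a trifluoromethyl group on C9, the two carbons of the ring double bond. Each of these carbons has a methylene carbon as its neighbour in the ring: C8 beside C5, and C4 beside C9. Both methylene carbons are bonded to S3, which carries two oxygens. The reactant is a single five-membered ring of one sulfur and four carbons, with no other ring in the molecule.

The change begins at sulfur: C8-S3 breaks and C4-S3 breaks in the same step, and S3 departs with its two oxygens as a separate molecule, sulfur dioxide. In the carbon skeleton, C8-C5 rises to a double bond, C9-C4 rises to a double bond, and C5-C9 drops to a single bond. What is new in the organic product is an open chain of four carbons with two double bonds, a diene: the ring is gone, and C8 and C4 are now methylene ends that bear no sulfur.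

As drawn, this reaction is a cheletropic loss of sulfur dioxide from a 3-sulfolene to a diene; a card (the numbers of one class's reactions, counted together) of that class is counted over 34 such reactions that we have computed ourselves; all of them start from a 3,4-disubstituted 3-sulfolene with a chloro, methoxy, methoxycarbonyl or trifluoromethyl group on a double-bond carbon of the ring; their size: 9 to 13 non-hydrogen atoms in all. From member to member of the card the group on the other double-bond carbon changes. At ωB97M-V/def2-TZVP//B3LYP-D3(BJ)/def2-SVP in the gas phase, all energies are electronic; a barrier counts from the minimum at the reactant end of the path. The barriers on the card centre on a median of 33.9 kcal/mol and, for eight of ten, stay between 30.8 kcal/mol and 35.3 kcal/mol. How far the median of the others carries as an estimate, the members show: left out in turn and given it, they are missed by 1.7 kcal/mol on the mean; for 68% of them it lies within two kcal/mol. This reaction's own estimate, made without it, is 33.7 kcal/mol. For this reaction the calculation gives a barrier of 34.8 kcal/mol. That lies inside the span of the card's middle eight tenths. By 1.1 kcal/mol the estimate is too low: a miss smaller than the card's mean error, 1.7 kcal/mol. The two breaking bonds go by length on the card: the shorter of each reaction with the shorter ones, the longer with the longer; at the saddle point, the card has the shorter breaking bond (C8-S3 here) between 2.07 Å and 2.23 Å in eight of ten reactions and estimates 2.19 Å; calculated: 2.23 Å; the card has the longer breaking bond (C4-S3 here) between 2.36 Å and 2.42 Å in eight of ten reactions and estimates 2.40 Å; calculated: 2.42 Å.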